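How much does the barrier of this one step change when I change the level of theory?

Let us start with the ring of atoms in which the bonds change, and take it slowly. In `[N-:8]=[N+:1]=[O:4].COCC[C:7]#[CH:3]>>COCC[c:7]1[n:8][n:1][o:4][cH:3]1`, the reacting atoms O4, N1, N8, C7 and C3 form a ring of five atoms at the saddle point. As drawn, from left to right, this step is a 1,3-dipolar cycloaddition of nitrous oxide to an alkyne. Read the drawing with me. Nitrous oxide is a chain of three atoms, N8, N1 and O4, with N1 in the middle. The alkyne has its triple bond between C7 and C3; C3 carries a hydrogen, and C7 carries the chain that ends in the methoxy group. Two bonds form: O4-C3 at one end of the three-atom chain and N8-C7 at the other. The product is a ring of five atoms, with the chain still attached to C7.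

Now to the levels. The saddle point and the minima on both sides were optimised at B3LYP-D3(BJ)/def2-SVP. Every other level in this answer is a single point on those same geometries. Your question has three parts. How high is the barrier at the geometry's own level? What does each of the other levels give on those structures? And how far does each of them stand from the first number?

One convention comes before any energy: what follows is electronic energy at B3LYP-D3(BJ)/def2-SVP in the gas phase, with each barrier counted from the separated molecules, wherever nothing else is named. For this saddle point, the calculation gives a 24.4 kcal/mol barrier in electronic energy above the separated molecules at B3LYP-D3(BJ)/def2-SVP in the gas phase. The first single point yields a 26.5 kcal/mol barrier in electronic energy above the separated molecules at B3LYP/6-31G(d)//B3LYP-D3(BJ)/def2-SVP in the gas phase. The second brings a 28.9 kcal/mol barrier in electronic energy above the separated molecules at ωB97X-D/def2-SVP//B3LYP-D3(BJ)/def2-SVP in the gas phase. The third comes out at a 30.2 kcal/mol barrier in electronic energy above the separated molecules at M06-2X/6-311+G(d,p)//B3LYP-D3(BJ)/def2-SVP in the gas phase.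

Next, take the two ends of the step, with the ring product on one side of the arrow and its two starting molecules on the other. Here the optimised minima have a reaction energy of -46.2 kcal/mol in electronic energy between the separate, relaxed molecules of the two sides at B3LYP-D3(BJ)/def2-SVP in the gas phase. The first single point yields a reaction energy of -46.4 kcal/mol in electronic energy between the separate, relaxed molecules of the two sides at B3LYP/6-31G(d)//B3LYP-D3(BJ)/def2-SVP in the gas phase. The second brings a reaction energy of -49.6 kcal/mol in electronic energy between the separate, relaxed molecules of the two sides at ωB97X-D/def2-SVP//B3LYP-D3(BJ)/def2-SVP in the gas phase. The third comes out at a reaction energy of -45.5 kcal/mol in electronic energy between the separate, relaxed molecules of the two sides at M06-2X/6-311+G(d,p)//B3LYP-D3(BJ)/def2-SVP in the gas phase.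

Now we can answer your question directly by setting each barrier against the geometry's own level, in the same order as before. From B3LYP-D3(BJ)/def2-SVP to B3LYP/6-31G(d)//B3LYP-D3(BJ)/def2-SVP the barrier, counted from the separated molecules, rises by 2.1 kcal/mol; both barriers are in electronic energy in the gas phase. Next, from B3LYP-D3(BJ)/def2-SVP to ωB97X-D/def2-SVP//B3LYP-D3(BJ)/def2-SVP the barrier, counted from the separated molecules, rises by 4.5 kcal/mol; both barriers are in electronic energy in the gas phase. And for the third single point, from B3LYP-D3(BJ)/def2-SVP to M06-2X/6-311+G(d,p)//B3LYP-D3(BJ)/def2-SVP the barrier, counted from the separated molecules, rises by 5.8 kcal/mol; both barriers are in electronic energy in the gas phase.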